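`CC(C)(C)/[CH:4]=[CH:1]/[CH2:5][N+:8](C)(C)[O-:2]>>CC(C)(C)[C@H:4]([CH:1]=[CH2:5])[O:2][N:8](C)C`

`C[N+:8](C)([O-:2])[CH2:5]/[CH:1]=[CH:4]/C1CC1>>C[N:8](C)[O:2][C@@H:4](C1CC1)[CH:1]=[CH2:5]`

The pair shown is made of two reactions of a single class: each time, from left to right as drawn, a [2,3]-Meisenheimer rearrangement of an allylic amine oxide.

The single change between the two structures stands on C4: the tert-butyl member carries a tert-butyl group there, and the cyclopropyl member carries a cyclopropyl group. On the left-hand side of each reaction stands an amine oxide. Its N8 has a formal positive charge and is bonded to O2, which has a formal negative charge, and to the methylene carbon C5. C5 is joined to C1, and C1 and C4 share a trans double bond. On the right-hand side of each reaction stands an uncharged molecule with a terminal vinyl group on C4. The right-hand side has the new bond C4-O2, which links C4 to the oxygen still attached to N8, and C5-N8 is lost. C1-C5 rises to a double bond, and C4-C1 drops to a single bond. The varied group is bonded directly to C4, an atom whose bonds change, on both sides. On the left-hand side it stands on an alkene carbon, with C1 and C5 between C4 and N8. On the right-hand side it stands on the carbon that bears O2 and the vinyl group.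

Both reaction energies are defined alike: the difference between the reactant and the product, each at its lowest located minimum, with the left-hand side subtracted; the four numbers rest on the structures optimised at B3LYP-D3(BJ)/def2-SVP, on which the harmonic frequencies are computed at the same level; lower means more negative or less positive, and a lower member is named only where the two differ by more than 1.0 kcal/mol; the level B3LYP-D3(BJ)/def2-SVP and the gas phase are common to the four reaction energies; zero-point correction means adding, for each molecule, the energy that its harmonic vibrations keep at absolute zero.

The reaction energies in electronic energy are -16.0 kcal/mol (the tert-butyl member) and -14.2 kcal/mol (the cyclopropyl member): a difference of 1.8 kcal/mol, and the tert-butyl member lies lower.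

Taken in the zero-point-corrected energy, the reaction energy is -16.9 kcal/mol in the tert-butyl member's case and -15.1 kcal/mol in the cyclopropyl member's; the two differ by 1.8 kcal/mol, with the tert-butyl member the lower.

The difference, the cyclopropyl member's reaction energy less the tert-butyl member's, is itself a reaction energy: that of a formal exchange, the cyclopropyl member's reaction run forwards and the tert-butyl member's run backwards.

The shifts from electronic energy to the zero-point-corrected energy are -0.9 kcal/mol (the tert-butyl member) and -0.9 kcal/mol (the cyclopropyl member); the difference is +1.8 kcal/mol both times: unchanged to the tenth.

Within the class (128 counted pairs from 81 reactions), the median sizes are 0.7 kcal/mol for the shift of a reaction energy and 0.1 kcal/mol for the change of a difference; in eight pairs out of ten the change stays at 0.3 kcal/mol or less; 81 pairs can be ranked in electronic energy, and in the zero-point-corrected energy the ranking is unchanged in 78, reversed in none and lost, as too close, in 3; the pairs counted for the class include this pair.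

Given a further pair from this class, the difference in electronic energy is kept as the estimate in the zero-point-corrected energy, with 0.3 kcal/mol either way covering eight cases out of ten; in 78 of the 81 ranked pairs the lower member stays the same; single reaction energies are shifted at least twice as much, 0.7 kcal/mol against 0.1 kcal/mol in the median; whether the harmonic treatment is right in itself, these counts do not say.

In this pair the difference is the same to the tenth at both settings, within the rule's 0.3 kcal/mol; in electronic energy as in the zero-point-corrected energy, the lower reaction energy belongs to the tert-butyl member.

How often such an estimate holds was counted on some computed cases of the class; for further cases it may hold less often.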